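What can be read off the drawing ahead of any number? The reaction is `CC(=O)/[CH:4]=[CH:7]/[CH:5]=[CH2:3].FC(F)C[CH:1]=[O:6]>>CC(=O)[C@@H:4]1[CH:7]=[CH:5][CH2:3][C@H:1](CC(F)F)[O:6]1`. The acetyl group sits on C4, a reacting atom, and C3 at the other end of the diene `[CH2:3]=[CH:5]/[CH:7]=[CH:4]/C(C)=O` is a methylene end. C3-C1 and C4-O6 form and close a six-membered ring, while C5-C7 rises to a double bond and C3-C5, C4-C7 and C1-O6 drop to single bonds.

The two members differ in the aldehyde: `[O:6]=[CH:1]CC(F)F` for the difluoromethyl member, `[O:6]=[CH:1]Cc1ccco1` for the 2-furyl member. In both, C1 carries a methylene, and the varied group hangs on that methylene. The change sits on the carbon next to C1, on no reacting atom.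

What would one expect from these structures? The forecaster reasoned that C1 must accept the electrons released from C3. It thought that anything making C1 poorer in electrons should pull the transition state down. The forecaster expected the two fluorine atoms to make the carbonyl a better acceptor across the intervening carbon. It judged that the furan ring would pull only weakly and that its weak contact with the diene would count for less. The forecaster expected the difluoromethyl member to have the lower barrier, and it guessed a definite gap between the two.

The setting, unless another is named: electronic energy, ωB97M-V/def2-TZVP//B3LYP-D3(BJ)/def2-SVP, the gas phase, with a barrier measured from the separated molecules. Now the order of the two barriers: the blind forecast that the difluoromethyl member would have the lower barrier does not hold: the barrier in electronic energy above the separated molecules at ωB97M-V/def2-TZVP//B3LYP-D3(BJ)/def2-SVP in the gas phase for the difluoromethyl member, 24.5 kcal/mol, is higher than that for the 2-furyl member, 23.0 kcal/mol. The blind forecast of 1.5 kcal/mol for the gap by which the difluoromethyl member would lie below the other, both barriers taken in electronic energy above the separated molecules at ωB97M-V/def2-TZVP//B3LYP-D3(BJ)/def2-SVP in the gas phase, came out 3.0 kcal/mol too large. What, then, does the change do? From one member to the other, the barrier in electronic energy above the separated molecules at ωB97M-V/def2-TZVP//B3LYP-D3(BJ)/def2-SVP in the gas phase of the difluoromethyl member lies 1.5 kcal/mol above that of the 2-furyl member.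

Does that difference leave a mark at the transition state? The bond orders are of Wiberg's kind, in the IAO basis, at B3LYP-D3(BJ)/def2-SVP. The group that was changed stands beside C1. The bond to ask about is C3-C1, and then C4-O6. Side by side, the two members are about the same in the C3-C1 distance, the C4-O6 distance, the mean share of their change in bond order that the two forming bonds have made and the synchronicity, all at the transition state. Within each member, which of the two bonds has come further? At the transition state of the difluoromethyl member, C4-O6 is less advanced than C3-C1, and at the transition state of the 2-furyl member, C3-C1 is further along than C4-O6. And where on the path does the saddle point lie? The transition state is central in both members.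

Where does the step end? The reaction energy in electronic energy between the separate, relaxed molecules of the two sides at ωB97M-V/def2-TZVP//B3LYP-D3(BJ)/def2-SVP in the gas phase for the difluoromethyl member, -26.7 kcal/mol, is higher than that for the 2-furyl member, -27.9 kcal/mol. One question remains: does the difference in barrier hang on the level of the energies? The barrier in electronic energy above the separated molecules at B3LYP-D3(BJ)/def2-SVP in the gas phase for the 2-furyl member, 18.1 kcal/mol, and that for the difluoromethyl member, 18.3 kcal/mol, are about the same.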